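`CC(C)(O)[CH2:2][CH2:8][C:5](C)=O`

Bonds to make and break, by label: C5-H2 to make, C2-H2 and C8-C5 to break, in the reaction `CC(C)(O)[CH2:2][CH2:8][C:5](C)=O>>C[CH:5]=O.CC(C)(O)[CH:2]=[CH2:8]`. The class of this step gathers steps that start from one molecule, drawn from two public data sets and recomputed at one level, in each of which, as here, a carbon-hydrogen bond forms, a carbon-carbon bond breaks, a carbon-hydrogen bond breaks and a carbon-carbon single bond becomes a double bond. The sorting looks at the changing bonds and at which of them share an atom, at nothing beyond in the molecule; the members hold up to 10 non-hydrogen atoms. The starting molecule `C[C:5](=O)[CH2:8][CH2:2]C(C)(C)O` is an open chain with a ketone at one end and a tertiary alcohol at the other. C5 is the carbonyl carbon, and it carries a methyl group and the carbonyl oxygen besides its link to C8. C8 is the methylene carbon beside the carbonyl, joined to C5 on one side and to C2 on the other. C2 is the other methylene carbon: it bears H2 and one further hydrogen, and its remaining neighbour is the carbon that carries the hydroxyl group and two methyl groups. In this one step C8-C5 breaks, C2-H2 breaks and C5-H2 forms, and C2-C8 rises to a double bond. At the saddle point C2, C8, C5 and H2 form a ring of four atoms. The products are acetaldehyde, `C[CH:5]=O`, in which C5 now bears the former H2 as its aldehyde hydrogen, and the tertiary allylic alcohol `[CH2:8]=[CH:2]C(C)(C)O`, in which C2 and C8 are the alkene carbons, C2 with one hydrogen and C8 with two. In this class one molecule passes through the saddle point; its barriers here are measured from the minimum at the reactant end of the path, at B3LYP-D3(BJ)/def2-SVP, gas phase, on that level's own geometries and harmonic frequencies. No vibration is ever at rest; what all of them keep at absolute zero is the zero-point energy, and its change enters the barrier. With zero-point energy the barrier of this step reads 76.7 kcal/mol, in electronic energy 80.2 kcal/mol: they differ by the correction, -3.5 kcal/mol. Among 270 steps of this class the correction runs from -5.7 kcal/mol to -2.9 kcal/mol in four cases of five, with -3.7 kcal/mol as its median; the step told here lies inside that range. To estimate a further step of this class, take 3.7 kcal/mol off its electronic barrier and expect to be within 2.0 kcal/mol, as for at least four in five counted steps. Tried on this step: 80.2 kcal/mol with 3.7 kcal/mol taken off comes to 76.5 kcal/mol; the calculation gives 76.7 kcal/mol: 0.2 kcal/mol off, inside the margin.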